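`COC(=O)C[S:2][O:9][CH2:4][C:5]#[C:6]C(=O)OC`

Five atoms make the ring in which the bonds change: S2, O9, C4, C5 and C6. The reaction as drawn: `COC(=O)C[S:2][O:9][CH2:4][C:5]#[C:6]C(=O)OC>>COC(=O)C[S@:2]([C:6](C(=O)OC)=[C:5]=[CH2:4])=[O:9]`. As drawn, from left to right, this step is a [2,3]-sigmatropic rearrangement of a propargylic sulfenate to an allenyl sulfoxide.

Reading the left side atom by atom: S2 carries the methylene carbon of one ester arm and is joined to O9. O9 is joined to C4, a methylene carbon, and C4 to C5. C5 and C6 share a triple bond, and C6 carries the second ester group. On the right, S2 has three neighbours: that same methylene carbon, O9 and C6. C4 is a terminal methylene end, joined to C5 alone. So C6, C5 and C4 make up the allenyl unit.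

Bond by bond: C6-S2 forms and C4-O9 breaks. O9-S2 rises to a double bond, and C5-C4 rises to a double bond too. C6-C5 is drawn triple on the left and double on the right.

What stays open: the course of C6-S2 and C4-O9 along the path, and the height of the path. What follows is electronic energy at B3LYP-D3(BJ)/def2-SVP in the gas phase wherever nothing else is named, with each barrier counted from the minimum at the reactant end of the path. By bond order is meant the Wiberg bond order in the IAO basis.

Two distances to look at: C6-S2 and C4-O9. At 1% of the stretch of the path in which the bonds change the electronic energy at B3LYP-D3(BJ)/def2-SVP in the gas phase is 7.9 kcal/mol above the minimum at the reactant end of the path, with C6-S2 at 2.85 Å (bond order 0.04), C4-O9 at 1.47 Å (0.89).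

Where does the transition state lie? The transition state comes at 52% of the stretch of the path in which the bonds change. How far have the two bonds moved at that saddle point? The two forming and breaking bonds have made 56% of their change in bond order at the transition state, on average: by that measure (under 40% early, over 60% late) it is central; where it lies on the way, in per cent of the stretch, is another measure. Which of C6-S2 and C4-O9 has come further there? At the transition state, C6-S2 is further along than C4-O9.

Do the two bonds change together or one after the other? Along the path C6-S2 changes before C4-O9. And where does each of them pass its midpoint? C6-S2 reaches half of its change at 40% of the stretch of the path in which the bonds change, and C4-O9 reaches half of its change at 56% of that stretch.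

How high is the saddle point? The calculation finds a barrier in electronic energy above the minimum at the reactant end of the path at B3LYP-D3(BJ)/def2-SVP in the gas phase that comes to 15.8 kcal/mol. Next to it stands a barrier in electronic energy above the minimum at the reactant end of the path at ωB97M-V/def2-TZVP//B3LYP-D3(BJ)/def2-SVP in the gas phase that comes to 14.2 kcal/mol. The path has a single stage.

Then C6-S2 and C4-O9 once more. At 99% of the stretch of the path in which the bonds change the electronic energy at B3LYP-D3(BJ)/def2-SVP in the gas phase is 5.6 kcal/mol above the minimum at the reactant end of the path, with C6-S2 at 1.91 Å (bond order 0.73), C4-O9 at 2.79 Å (0.05).

The point at 99% of that stretch is not the path's end: its energy stands 3.0 kcal/mol above the minimum at the product end of the path. The step comes with a 2.6 kcal/mol reaction energy in electronic energy between the minima at the two ends of the path at B3LYP-D3(BJ)/def2-SVP in the gas phase. The def2-SVP basis is too small for the bonds of oxidised sulfur. On the same geometries the more reliable ωB97M-V/def2-TZVP gives this step a reaction energy of -5.9 kcal/mol. In electronic energy the step is therefore downhill, not uphill.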